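Begin at the reactant end of the path, before any bond has started to change. What do you have in front of you? One molecule goes in, two come out, and here is the reaction as drawn, with labels on the reacting atoms: `COc1ccc([C:9]2=[C:10](Cl)[C:2](=[O:8])[C:3](=[O:4])[O:5]2)cc1>>COc1ccc([C:9]([C:10](Cl)=[C:2]=[O:8])=[O:5])cc1.[C-:3]#[O+:4]`. As drawn, from left to right, this step is a loss of carbon monoxide from a furan-2,3-dione to an alpha-oxoketene.

Walk round the ring of the reactant with me. O5 is the ring oxygen, bonded to C9 on one side and to C3 on the other. C3 carries O4 as a carbonyl oxygen. Its neighbour C2 carries O8, also as a carbonyl oxygen. C2 is bonded to C10, C10 is joined to C9 by a carbon-carbon double bond, and C9 is bonded back to O5. That makes five ring atoms: O5, C3, C2, C10 and C9.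

What sits on these atoms? C10 bears a chlorine atom. C9 bears an aryl group, a benzene ring with a methoxy group para to C9. C3 and C2 bear nothing beyond their carbonyl oxygens and their ring neighbours.

Now, what has to happen to reach the right-hand side? Two bonds break, O5-C3 and C3-C2, and no bond forms between atoms that were apart. Look at C3 next. It has lost both of its ring neighbours and leaves with O4 alone, as the small molecule on the right, and C3-O4 rises to a triple bond. And O5? It stays on C9, and O5-C9 rises to a double bond, which turns the ring oxygen into the oxygen of an aryl ketone. C10-C9 drops to a single bond. C2-C10 rises to a double bond, and C2 with O8 now ends a ketene unit.

Is there still a ring among the reacting atoms on the right? There is none: read along the open chain and you pass the aryl group, C9 with O5, C10 with its chlorine, then C2 and O8. The aryl group stays on C9 and the chlorine stays on C10 from one end of the reaction to the other.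

Counted from the minimum at the reactant end of the path, the energies are electronic, at B3LYP-D3(BJ)/def2-SVP in the gas phase; how far a bond has come is measured by the share made of its change in Wiberg bond order from end to end of the path. The barrier comes to 36.6 kcal/mol, the reaction energy to +27.1 kcal/mol. The saddle point has O5-C3 at 2.16 Å (bond order 0.19) and C3-C2 at 2.16 Å (bond order 0.29). On the mean the two breaking bonds have come 74% of their way at the saddle point; the 158 steps of its class computed alike show a median of 69%, eight of ten between 65% and 74%: this step lies at the upper edge of that span, within a point of its end. Cut in two at their median reaction energy, +18.8 kcal/mol, these steps part so: the less uphill half has its saddle points at a median of 67%, the other half at 72%: in this class the bonds have come less far at the saddle points of the less uphill steps; this step is of the more uphill half. Beside two other classes computed alike, from the most downhill on, each with its median reaction energy and the median of how far the bonds have come at its saddle points: 166 steps of the kind a 1,3-dipolar cycloaddition of a nitrile ylide to an alkene: -61.9 kcal/mol, 23%; 209 steps of the kind a four-electron ring opening of a 2H-oxete: -27.6 kcal/mol, 48%; this step's own class, 158 steps: +18.8 kcal/mol, 69%. Of every 100 steps of this step's class 78 have the bond in O5-C3's place further along at the saddle point, 0 the one in C3-C2's place, and in 22 the two are level or no call can be made; for this step no call can be made. A next step of this step's class has 5 points to allow for around the class's median: eight of ten or more of its steps keep within that; less far the less uphill that next step is. With the geometries unchanged, a better level, ωB97M-V/def2-TZVP, gives this step a reaction energy of +19.4 kcal/mol. At ωB97M-V/def2-TZVP the median reaction energy for this step's class would be about +12 kcal/mol in place of +18.8 kcal/mol. At ωB97M-V/def2-TZVP the median reaction energy for the 1,3-dipolar cycloaddition of a nitrile ylide to an alkene would be about -70 kcal/mol in place of -61.9 kcal/mol.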